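`CCCc1cn[c:3]([O:1]/[CH:4]=[N:9]/C)nc1`

What number do I give when someone asks for the barrier of this step? Start with the drawing, before any energy. C3 is a pyrimidine ring carbon that stands between two ring nitrogens and carries O1. O1 is bonded to C4, which bears one hydrogen, and C4 is double-bonded to N9, which carries a methyl group. A propyl group sits on the ring carbon opposite C3. The step is drawn as `CCCc1cn[c:3]([O:1]/[CH:4]=[N:9]/C)nc1>>CCCc1cn[c:3]([N:9](C)[CH:4]=[O:1])nc1`. C3-N9 forms and C3-O1 breaks, while C4-N9 drops to a single bond and O1-C4 rises to a double bond. The step drawn here, read from left to right, is a Chapman rearrangement.

Here is what a forecaster expected from the structures alone. The forecaster pictured N9, C4, O1 and C3 bonded at once in a tiny ring. It reasoned that the poor angle of attack should make the climb hard. It argued that C3 should still accept the nucleophile well since both ring nitrogens could spread the negative charge. It reasoned that the imidate should give way to an amide with a strong carbonyl double bond. It concluded that the step should release energy.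

Now to the barrier itself, and one convention comes first: what follows is electronic energy at ωB97M-V/def2-TZVP on geometries from B3LYP-D3(BJ)/def2-SVP in the gas phase, with each barrier counted from the reactant at its lowest located minimum, wherever nothing else is named. The calculation finds a 36.8 kcal/mol barrier in electronic energy above the reactant at its lowest located minimum at ωB97M-V/def2-TZVP//B3LYP-D3(BJ)/def2-SVP in the gas phase. The blind forecast of 38.0 kcal/mol for the barrier in electronic energy above the reactant at its lowest located minimum at ωB97M-V/def2-TZVP//B3LYP-D3(BJ)/def2-SVP in the gas phase turned out 1.2 kcal/mol too high, which counts as a hit.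

That is the bare electronic figure, and other kinds of energy stand beside it. Next comes a 35.6 kcal/mol barrier in electronic energy with zero-point energy above the reactant at its lowest located minimum at ωB97M-V/def2-TZVP//B3LYP-D3(BJ)/def2-SVP in the gas phase. Enthalpy brings a 35.4 kcal/mol barrier in enthalpy above the reactant at its lowest located minimum at ωB97M-V/def2-TZVP//B3LYP-D3(BJ)/def2-SVP in the gas phase. Free energy brings a 36.7 kcal/mol barrier in free energy (harmonic, 1 atm) above the reactant at its lowest located minimum at ωB97M-V/def2-TZVP//B3LYP-D3(BJ)/def2-SVP in the gas phase. With the low modes treated differently, the same saddle point has a 36.1 kcal/mol barrier in free energy (low modes after Grimme, 1 atm) above the reactant at its lowest located minimum at ωB97M-V/def2-TZVP//B3LYP-D3(BJ)/def2-SVP in the gas phase. The standard state of a free energy for a dissolved species is the fixed reference concentration at which that species is counted. The harmonic treatment then gives a 36.7 kcal/mol barrier in free energy (harmonic, 1 M) above the reactant at its lowest located minimum at ωB97M-V/def2-TZVP//B3LYP-D3(BJ)/def2-SVP in the gas phase. The low-mode treatment then gives a 36.1 kcal/mol barrier in free energy (low modes after Grimme, 1 M) above the reactant at its lowest located minimum at ωB97M-V/def2-TZVP//B3LYP-D3(BJ)/def2-SVP in the gas phase.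

Now keep the geometries and change the level of theory: the barrier in electronic energy above the reactant at its lowest located minimum in the gas phase, always with the saddle point and the minima on both sides as optimised at B3LYP-D3(BJ)/def2-SVP, comes to 35.3 kcal/mol at B3LYP-D3(BJ)/def2-SVP, 36.3 kcal/mol at B3LYP/6-31G(d), 36.1 kcal/mol at B3LYP-D3(BJ)/def2-TZVP, 36.4 kcal/mol at ωB97X-D/6-311+G(d,p) and 36.8 kcal/mol at ωB97M-V/def2-TZVP. Set against the geometry's own level, from B3LYP-D3(BJ)/def2-SVP to B3LYP/6-31G(d)//B3LYP-D3(BJ)/def2-SVP the barrier, counted from the reactant at its lowest located minimum, moves by 1.0 kcal/mol: the two values count as about the same; both barriers are in electronic energy in the gas phase. A second comparison says that from B3LYP-D3(BJ)/def2-SVP to B3LYP-D3(BJ)/def2-TZVP//B3LYP-D3(BJ)/def2-SVP the barrier, counted from the reactant at its lowest located minimum, moves by 0.8 kcal/mol: the two values count as about the same; both barriers are in electronic energy in the gas phase. A third says that from B3LYP-D3(BJ)/def2-SVP to ωB97X-D/6-311+G(d,p)//B3LYP-D3(BJ)/def2-SVP the barrier, counted from the reactant at its lowest located minimum, rises by 1.1 kcal/mol; both barriers are in electronic energy in the gas phase.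

The surroundings can change as well. First, going from the gas phase to a conductor-like polarizable continuum model of acetonitrile at B3LYP-D3(BJ)/def2-SVP, in electronic energy, lowers the barrier, counted from the reactant at its lowest located minimum, by 1.3 kcal/mol. Second, going from the gas phase to the SMD (solvation model based on density) continuum model of acetonitrile at B3LYP-D3(BJ)/def2-SVP, in electronic energy, lowers the barrier, counted from the reactant at its lowest located minimum, by 1.7 kcal/mol. Third, going from the gas phase to a conductor-like polarizable continuum model of toluene at B3LYP-D3(BJ)/def2-SVP, in electronic energy, moves the barrier, counted from the reactant at its lowest located minimum, by 0.7 kcal/mol: the two values count as about the same. Fourth, going from the gas phase to the SMD (solvation model based on density) continuum model of toluene at B3LYP-D3(BJ)/def2-SVP, in electronic energy, lowers the barrier, counted from the reactant at its lowest located minimum, by 1.3 kcal/mol.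

That leaves the place where the step leads. The path ends with a reaction energy that comes to -15.9 kcal/mol in electronic energy between the minima at the two ends of the path at ωB97M-V/def2-TZVP//B3LYP-D3(BJ)/def2-SVP in the gas phase. The geometry's own level has a reaction energy that comes to -19.7 kcal/mol in electronic energy between the minima at the two ends of the path at B3LYP-D3(BJ)/def2-SVP in the gas phase. The step also shows a reaction energy that comes to -23.6 kcal/mol in electronic energy between the reactant and the product, each at its lowest located minimum at ωB97M-V/def2-TZVP//B3LYP-D3(BJ)/def2-SVP in the gas phase. As to that end of the step, the blind forecast of -17.0 kcal/mol for the reaction energy in electronic energy between the reactant and the product, each at its lowest located minimum at ωB97M-V/def2-TZVP//B3LYP-D3(BJ)/def2-SVP in the gas phase turned out 6.6 kcal/mol too high.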